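`c1cc(-c2cn[c:7]([N:6]=[N+:2]=[N-:8])[n:5]c2)co1`

A: C7 of the pyrimidine ring carries the azide group, and N5 is the ring nitrogen next to C7. A furan ring is attached to the ring carbon across from C7. The step as drawn is `c1cc(-c2cn[c:7]([N:6]=[N+:2]=[N-:8])[n:5]c2)co1>>c1cc(-c2cn[c:7]3[n:6][n:2][n:8][n:5]3c2)co1`.

B: What does the drawing change?

A: As drawn, from left to right, this step is an azide-tetrazole ring closure. The azide chain runs N6, N2, N8, with N8 at its end, and the new bond N5-N8 forms. The product carries a fused five-membered ring with four nitrogens.

B: What would one expect from the structures alone?

A: The forecaster reasoned that the linear azide must bend and rotate to bring N8 toward N5. It thought that this would cost bending energy and some conjugation. It judged that the pyrimidine ring would make N5 somewhat less nucleophilic. It expected the gain from the forming ring to be only partly felt at the transition state.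

B: And the balance between the two ends?

A: The forecaster argued that the new ring and the extra nitrogen-nitrogen bond would drive the closure. It thought that the loss of the azide's electron delocalisation and the donation of the lone pair on N5 would oppose it. It expected the furan ring to help the closed form slightly. It concluded that the closed form would end below the open azide.

B: How do we count?

A: Barriers are counted from the reactant at its lowest located minimum; unless something else is named they are given in electronic energy, in the gas phase, at ωB97M-V/def2-TZVP//B3LYP-D3(BJ)/def2-SVP.

B: How high is the saddle point, then?

A: The calculation finds a barrier in electronic energy above the reactant at its lowest located minimum at ωB97M-V/def2-TZVP//B3LYP-D3(BJ)/def2-SVP in the gas phase that comes to 24.2 kcal/mol. The blind forecast of 22.0 kcal/mol for the barrier in electronic energy above the reactant at its lowest located minimum at ωB97M-V/def2-TZVP//B3LYP-D3(BJ)/def2-SVP in the gas phase came out 2.2 kcal/mol too low.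

B: Now the vibrations.

A: Next comes a barrier in electronic energy with zero-point energy above the reactant at its lowest located minimum at ωB97M-V/def2-TZVP//B3LYP-D3(BJ)/def2-SVP in the gas phase that comes to 23.6 kcal/mol. Then comes a barrier in enthalpy above the reactant at its lowest located minimum at ωB97M-V/def2-TZVP//B3LYP-D3(BJ)/def2-SVP in the gas phase that comes to 23.0 kcal/mol.

B: And free energy?

A: Here the closure has a barrier in free energy (harmonic, 1 atm) above the reactant at its lowest located minimum at ωB97M-V/def2-TZVP//B3LYP-D3(BJ)/def2-SVP in the gas phase that comes to 24.3 kcal/mol.

B: What is the treatment of low modes after Grimme?

A: Each vibration's entropy lies between that of a harmonic oscillator and that of a free rotor, and the softer the vibration, the closer to the rotor, while zero-point energy and enthalpy stay harmonic. That treatment yields a barrier in free energy (low modes after Grimme, 1 atm) above the reactant at its lowest located minimum at ωB97M-V/def2-TZVP//B3LYP-D3(BJ)/def2-SVP in the gas phase that comes to 24.2 kcal/mol.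

B: And the standard state?

A: One entry is a barrier in free energy (harmonic, 1 M) above the reactant at its lowest located minimum at ωB97M-V/def2-TZVP//B3LYP-D3(BJ)/def2-SVP in the gas phase that comes to 24.3 kcal/mol. The other is a barrier in free energy (low modes after Grimme, 1 M) above the reactant at its lowest located minimum at ωB97M-V/def2-TZVP//B3LYP-D3(BJ)/def2-SVP in the gas phase that comes to 24.2 kcal/mol.

B: Is there a second starting point?

A: The path has its own end as a zero, and from there the calculation has a barrier in electronic energy above the minimum at the reactant end of the path at ωB97M-V/def2-TZVP//B3LYP-D3(BJ)/def2-SVP in the gas phase that comes to 24.2 kcal/mol.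

B: Where does the step lead?

A: The path has a reaction energy of 0.7 kcal/mol in electronic energy between the minima at the two ends of the path at ωB97M-V/def2-TZVP//B3LYP-D3(BJ)/def2-SVP in the gas phase. The two molecules show a reaction energy of 0.7 kcal/mol in electronic energy between the separate, relaxed molecules of the two sides at ωB97M-V/def2-TZVP//B3LYP-D3(BJ)/def2-SVP in the gas phase. The geometry's own functional gives a reaction energy of 6.0 kcal/mol in electronic energy between the minima at the two ends of the path at B3LYP-D3(BJ)/def2-SVP in the gas phase. The blind forecast of -3.0 kcal/mol for the reaction energy in electronic energy between the separate, relaxed molecules of the two sides at ωB97M-V/def2-TZVP//B3LYP-D3(BJ)/def2-SVP in the gas phase came out 3.7 kcal/mol too low.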